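What does the drawing settle, ahead of any energy? The step as drawn is `CC[C:3]1(CC)[CH2:8][C:5](=O)[CH2:9]1>>CC[C:3](CC)=[CH2:9].O=[C:5]=[CH2:8]`. In the reactant, a ring of four carbon atoms carries two ethyl groups on C3. The carbonyl carbon C5 is bonded to the methylene carbons C8 and C9, and these two methylene carbons link it to C3. As drawn, from left to right, this step is a [2+2] cycloreversion of a cyclobutanone to a ketene and an alkene. C8-C3 and C9-C5 break, so C8 leaves with C5 and its oxygen, while C9 leaves with C3 and the ethyl groups. In the alkene, C3-C9 rises to a double bond; in the ketene, C8-C5 rises to a double bond.

The drawing names two bonds that break and carries no energy. What has to be known? How high does the saddle point stand, how much does that figure depend on the level of theory, and what does the reaction energy come to?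

The saddle point and the minima on both sides were optimised at B3LYP-D3(BJ)/def2-SVP in the gas phase, and every other level named here is a single point on those geometries. The level is B3LYP-D3(BJ)/def2-SVP in the gas phase and the energies are given in electronic energy, unless something else is named; a barrier is counted from the reactant at its lowest located minimum.

The geometry's own level returns a barrier of 43.6 kcal/mol above the reactant at its lowest located minimum, in electronic energy at B3LYP-D3(BJ)/def2-SVP in the gas phase. Is that figure tied to the level? The same structures carry a barrier of 43.8 kcal/mol above the reactant at its lowest located minimum, in electronic energy at B3LYP/def2-SVP//B3LYP-D3(BJ)/def2-SVP in the gas phase. Next in the series comes a barrier of 45.9 kcal/mol above the reactant at its lowest located minimum, in electronic energy at PBE0-D3(BJ)/def2-TZVP//B3LYP-D3(BJ)/def2-SVP in the gas phase. Two further single points remain, and the calculation has a barrier of 49.9 kcal/mol above the reactant at its lowest located minimum, in electronic energy at ωB97M-V/def2-TZVP//B3LYP-D3(BJ)/def2-SVP in the gas phase. The remaining one yields a barrier of 49.7 kcal/mol above the reactant at its lowest located minimum, in electronic energy at ωB97X-D/def2-TZVP//B3LYP-D3(BJ)/def2-SVP in the gas phase.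

Now the other end of the path: what separates the reactant from the two products? The geometry's own level returns a 26.3 kcal/mol reaction energy between the separate, relaxed molecules of the two sides, in electronic energy at B3LYP-D3(BJ)/def2-SVP in the gas phase. The same structures carry a 19.9 kcal/mol reaction energy between the separate, relaxed molecules of the two sides, in electronic energy at B3LYP/def2-SVP//B3LYP-D3(BJ)/def2-SVP in the gas phase. The series continues with a 29.5 kcal/mol reaction energy between the separate, relaxed molecules of the two sides, in electronic energy at PBE0-D3(BJ)/def2-TZVP//B3LYP-D3(BJ)/def2-SVP in the gas phase. After it stands a 26.6 kcal/mol reaction energy between the separate, relaxed molecules of the two sides, in electronic energy at ωB97M-V/def2-TZVP//B3LYP-D3(BJ)/def2-SVP in the gas phase. The series closes with a 27.0 kcal/mol reaction energy between the separate, relaxed molecules of the two sides, in electronic energy at ωB97X-D/def2-TZVP//B3LYP-D3(BJ)/def2-SVP in the gas phase.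

How big is each step away from the geometry's own level, taken barrier by barrier? The dispersion term is the one to ask about at the start: at B3LYP-D3(BJ)/def2-SVP, in electronic energy, the D3(BJ) dispersion term moves the barrier, counted from the reactant at its lowest located minimum, by 0.2 kcal/mol, which counts as about the same. Then come the single points in the same order. Here, in electronic energy in the gas phase, the change from B3LYP-D3(BJ)/def2-SVP to PBE0-D3(BJ)/def2-TZVP//B3LYP-D3(BJ)/def2-SVP raises the barrier, counted from the reactant at its lowest located minimum, by 2.3 kcal/mol. Next, in electronic energy in the gas phase, the change from B3LYP-D3(BJ)/def2-SVP to ωB97M-V/def2-TZVP//B3LYP-D3(BJ)/def2-SVP raises the barrier, counted from the reactant at its lowest located minimum, by 6.3 kcal/mol. And for the remaining level, in electronic energy in the gas phase, the change from B3LYP-D3(BJ)/def2-SVP to ωB97X-D/def2-TZVP//B3LYP-D3(BJ)/def2-SVP raises the barrier, counted from the reactant at its lowest located minimum, by 6.1 kcal/mol.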